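How much does it cost to bring a cyclohexyl radical onto the end of this substrate's double bond? The reaction as drawn is `c1(cc2n(c(cc(n2)-c2occc2)C(F)(Cl)F)n1)C(Nc1n(-c2ccccc2)ncc1[C:2](OCC)=[CH2:8])=O.C1CC[CH:9]CC1>>c1oc(cc1)-c1cc(n2c(n1)cc(C(Nc1c(cnn1-c1ccccc1)[C:2]([CH2:8][CH:9]1CCCCC1)OCC)=O)n2)C(F)(F)Cl`. As drawn, the step is an addition of a carbon radical at the methylene end of a vinyl arene.

One bond forms, C8-C9, and no bond breaks. C8 is the methylene carbon of the substrate and carries two hydrogens besides its link to C2. C9 is the radical carbon of the cyclohexyl radical, a member of a six-membered ring with one hydrogen of its own. C8-C2 drops to a single bond. C2 bears the ethoxy group and a five-membered ring with two nitrogens. That ring carries a phenyl group on one nitrogen and an amide nitrogen on the carbon next to the one holding C2. In the product, C2 is the radical carbon.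

Two questions are open. How close are C8 and C9 at the saddle point? How far has C8-C2 stretched there?

The optimised transition state has a C8-C9 separation of 2.29 Å at the transition state. The new bond in the product comes to C8-C9 at 1.55 Å at the path's end. For the old double bond, the calculation yields C8-C2 measuring 1.33 Å at the path's start, C8-C2 at 1.36 Å at the transition state and C8-C2 at 1.49 Å at the end of the path.

Now the price of the step. For the energies, values are gas-phase electronic energy, counted from the complex of both partners. The neural network potential OrbMol v2 produced the energies and geometries. Bringing the radical onto C8 means a barrier of 9.4 kcal/mol. And where does the step come out, with C2 as the radical carbon? This step has a reaction energy of -22.8 kcal/mol between the minima at either end. The barrier starts from one arrangement and conformer of the partners, and a lower one may exist. The potential mimics ωB97M-V with def2-TZVPD.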